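`CC(C)(C)[C:2]1=[CH:9][C@H:11]2[N:4]=[N:5][C@:7]1(C)[N:3]=[N:10]2>>CC(C)(C)[c:2]1[c:7](C)[n:5][n:4][cH:11][cH:9]1.[N:10]#[N:3]`

`CC1=[CH:9][C@@H:11]2[N:4]=[N:5][C@@:7]1(C)[N:3]=[N:10]2>>Cc1[c:7](C)[n:5][n:4][cH:11][cH:9]1.[N:10]#[N:3]`

Taken from left to right as drawn, each of the two reactions is a retro-Diels-Alder loss of dinitrogen from the bicyclic adduct of an azine and an alkyne.

Notes to self on this pair. Same in both: the left-hand side is one bicyclic molecule with bridgeheads C7 and C11, linked by three two-atom bridges, the N3-N10 unit, the N4-N5 unit and a carbon pair that includes C9. The right-hand side is two molecules, dinitrogen from N3 and N10 and a six-membered azine ring. Two bonds are gone, C7-N3 and N10-C11, and no new pair of atoms is joined on the right. N3-N10, a double bond on the left, is the triple bond of dinitrogen. In the azine ring, C7-N5, C11-N4 and C11-C9, single bonds on the left, gain double-bond character; N4-N5, a double bond on the left, is a ring bond of the azine. C7 carries a methyl group on both sides of both reactions. The one change is the group on the ring carbon bonded to C7 and C9: a tert-butyl group in the tert-butyl member, where that carbon is labelled C2, and a methyl group in the methyl member, where it carries no label. On the left, that carbon is next to bridgehead C7, an atom that loses a bond to nitrogen. On the right, the group stands on the same carbon, next to C7 and C9 in the azine ring.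

The same structures, those optimised in the gas phase, are used in both media; lower means more negative or less positive, and a lower member is named only where the two differ by more than 1.0 kcal/mol; one definition serves both members: right-hand side less left-hand side, taken between the separate, relaxed molecules of the two sides; what is compared throughout is the electronic reaction energy at B3LYP-D3(BJ)/def2-SVP.

The reaction energies in the gas phase are -57.8 kcal/mol (the tert-butyl member) and -59.7 kcal/mol (the methyl member); the two differ by 1.9 kcal/mol, with the methyl member the lower.

The tert-butyl member has a reaction energy of -59.6 kcal/mol in a conductor-like polarizable continuum model of acetonitrile, the methyl member one of -61.6 kcal/mol, so that the methyl member lies 2.0 kcal/mol lower.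

The difference, the methyl member's reaction energy less the tert-butyl member's, is what a formal exchange would cost or give: the methyl member's reaction forwards together with the tert-butyl member's backwards.

The tert-butyl member's reaction energy shifts by -1.8 kcal/mol between the gas phase and the conductor-like model of acetonitrile; the methyl member's shifts by -1.9 kcal/mol; with its sign, the difference is -1.9 kcal/mol before and -2.0 kcal/mol after the change, 0.1 kcal/mol apart.

From 42 reactions of this class 53 pairs were formed and counted: one reaction energy shifts by 1.8 kcal/mol and a pair's difference by 0.3 kcal/mol (median sizes); in eight pairs out of ten the difference changes by 0.5 kcal/mol at most; a lower member can be named in the gas phase in 30 pairs: in the conductor-like model of acetonitrile the same member is lower in 28, the other in none, and the call is too close in 2; this pair was itself counted for the class.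

If a pair is a new one of this class, the difference in the gas phase serves as the estimate in the conductor-like model of acetonitrile, to within 0.5 kcal/mol eight times out of ten; the ranking is kept in 28 of 30 ranked pairs; one reaction energy alone shifts by 1.8 kcal/mol in the median, at least double the 0.3 kcal/mol of a difference; the 0.5 kcal/mol reflects how the differences scatter, not how accurate the continuum model is.

Carried over unchanged, this pair's difference would be off by 0.1 kcal/mol, within the 0.5 kcal/mol allowed; and the methyl member keeps the lower reaction energy from the gas phase to the conductor-like model of acetonitrile.

How often such an estimate holds was counted on some computed cases of the class; for further cases it may hold less often.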